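The cyano member: `C[C:8]([CH3:5])=[C:9](C)[CH-:6][N+:7]#[C:10]C#N>>C[C:8](=[CH2:5])/[C:9](C)=[CH:6]\[N:7]=[CH:10]\C#N`. The 3-furyl member: `C[C:8]([CH3:5])=[C:9](C)[CH-:6][N+:7]#[C:10]c1ccoc1>>C[C:8](=[CH2:5])/[C:9](C)=[CH:6]\[N:7]=[CH:10]\c1ccoc1`. Taken from left to right as drawn, each of the two reactions is a [1,6] shift of hydrogen from a methyl group, cis to the dipole on the far carbon of the vinyl group, to the nitrile carbon of a C-vinyl nitrile ylide, giving a 2-azatriene.

One swap separates the two structures: on C10, the cyano member carries a cyano group and the 3-furyl member carries a 3-furyl group, attached through a ring carbon. On the left-hand side of each reaction stands an open-chain nitrile ylide, with a formal minus charge on C6 and a formal plus charge on N7. C5 is a methyl carbon on C8, and H5 is one of its hydrogens. On the right-hand side stands an open-chain molecule with no formal charges, where C5 is a methylene end and C10 carries the former H5. The bond changes are the same in both members. H5-C10 forms and H5-C5 breaks. C5-C8 rises to a double bond, C9-C6 rises to a double bond, and C8-C9 drops to a single bond. The carbon-nitrogen triple bond of the left-hand side is a carbon-nitrogen double bond on the right-hand side. The changed group sits directly on C10, an atom whose bonds change, on both sides of each reaction. On the right-hand side it shares C10 with the former H5, and N7 stands between it and C6.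

Either member's reaction energy is a difference between the reactant and the product, each at its lowest located minimum: right-hand side less left-hand side; what is compared throughout is the reaction energy at B3LYP-D3(BJ)/def2-SVP in the gas phase; the structures of reactants and products were optimised once, at B3LYP-D3(BJ)/def2-SVP, and their harmonic frequencies come from that level too; two reaction energies within 1.0 kcal/mol of each other are too close to call; otherwise the more negative one is named as the lower; a molecule's zero-point-corrected energy takes in, beside the electronic energy, the energy that its harmonic vibrations keep at absolute zero. The cyano member's reaction energy in electronic energy amounts to -20.3 kcal/mol, the 3-furyl member's to -25.6 kcal/mol, so that the 3-furyl member lies 5.3 kcal/mol lower. The reaction energies in the zero-point-corrected energy are -19.2 kcal/mol (the cyano member) and -24.2 kcal/mol (the 3-furyl member); the two differ by 5.0 kcal/mol, with the 3-furyl member the lower. Run the 3-furyl member's reaction forwards and the cyano member's backwards, on paper: the energy of that exchange is the 3-furyl member's reaction energy less the cyano member's. The cyano member's reaction energy shifts by +1.1 kcal/mol between electronic energy and the zero-point-corrected energy; the 3-furyl member's shifts by +1.4 kcal/mol; the difference reads -5.3 kcal/mol in electronic energy and -5.0 kcal/mol in the zero-point-corrected energy and so changes by 0.3 kcal/mol. From 113 reactions of this class 123 pairs were formed and counted: the median shift of a reaction energy is 1.0 kcal/mol in size, the median change of a difference 0.2 kcal/mol; eight in ten differences change by 0.3 kcal/mol or less; of 88 pairs with a lower member in electronic energy, that member is still the lower in the zero-point-corrected energy in 85, the other one in none, and the call is too close in 3; this pair was itself counted for the class. Given a further pair from this class, carry the difference in electronic energy over unchanged; eight times out of ten the difference in the zero-point-corrected energy lies within 0.3 kcal/mol of that; the ranking is kept in 85 of 88 ranked pairs; one reaction energy alone shifts by 1.0 kcal/mol in the median, at least double the 0.2 kcal/mol of a difference; the accuracy of the harmonic treatment is not what these counts test. Carried over unchanged, this pair's difference would be off by 0.3 kcal/mol, within the 0.3 kcal/mol allowed; the 3-furyl member stays the lower member, in electronic energy and in the zero-point-corrected energy.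

How often such an estimate holds was counted on some computed cases of the class; for further cases it may hold less often.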